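`COC(=O)c1ccc([C:7]#[N+:1][CH-:6][C:3](C)=[CH2:4])cc1>>COC(=O)c1ccc([C:7]2=[N:1][CH:6]=[C:3](C)[CH2:4]2)cc1`

`C[C:3](=[CH2:4])[CH-:6][N+:1]#[C:7]CC#N>>C[C:3]1=[CH:6][N:1]=[C:7](CC#N)[CH2:4]1`

The pair shown is made of two reactions of a single class: each time, from left to right as drawn, a 1,5-electrocyclisation of a C-vinyl nitrile ylide.

The single change between the two reactions is the group on C7: a 4-(methoxycarbonyl)phenyl group in the 4-(methoxycarbonyl)phenyl member, a cyanomethyl group in the cyanomethyl member. The left-hand side of each reaction is an open-chain nitrile ylide whose chain runs C7, N1, C6, C3, C4, with a formal positive charge on N1 and a formal negative charge on C6. The right-hand side of each reaction is a neutral five-membered ring with one nitrogen among its atoms. The new bond on that side is C7-C4, which joins the two ends of the chain and closes the ring. C3-C4 drops to a single bond, and C6-C3 rises to a double bond. C7-N1 is a triple bond on the left-hand side and a double bond on the right-hand side. No bond breaks, and both formal charges are gone. On both sides the changed group stands directly on C7, an atom whose bonds change. In the 4-(methoxycarbonyl)phenyl member a carbon of the benzene ring is bonded to C7, and the ester group stands para to that carbon. In the cyanomethyl member a methylene carbon is bonded to C7, and the cyano group stands on that methylene carbon.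

Right-hand side less left-hand side, taken between the reactant and the product, each at its lowest located minimum: that is either member's reaction energy; what is compared throughout is the electronic reaction energy in the gas phase; a difference of 1.0 kcal/mol or less is too close to call; above that, the lower reaction energy is the more negative or less positive one; structures are not part of the comparison: reactants and products are those optimised at B3LYP-D3(BJ)/def2-SVP for both levels. The 4-(methoxycarbonyl)phenyl member's reaction energy at B3LYP-D3(BJ)/def2-SVP amounts to -43.3 kcal/mol, the cyanomethyl member's to -41.0 kcal/mol, so that the 4-(methoxycarbonyl)phenyl member lies 2.3 kcal/mol lower. The 4-(methoxycarbonyl)phenyl member has a reaction energy of -41.4 kcal/mol at B3LYP-D3(BJ)/def2-TZVP, the cyanomethyl member one of -39.5 kcal/mol; the two differ by 1.9 kcal/mol, with the 4-(methoxycarbonyl)phenyl member the lower. The difference, the cyanomethyl member's reaction energy less the 4-(methoxycarbonyl)phenyl member's, is itself a reaction energy: that of a formal exchange, the cyanomethyl member's reaction run forwards and the 4-(methoxycarbonyl)phenyl member's run backwards. The step from B3LYP-D3(BJ)/def2-SVP to B3LYP-D3(BJ)/def2-TZVP changes the reaction energy of the 4-(methoxycarbonyl)phenyl member by +1.9 kcal/mol and that of the cyanomethyl member by +1.5 kcal/mol; that takes the difference from +2.3 kcal/mol to +1.9 kcal/mol: a change of 0.4 kcal/mol. From 108 reactions of this class 121 pairs were formed and counted: the median sizes are 1.3 kcal/mol for the shift of a reaction energy and 0.2 kcal/mol for the change of a difference; in eight pairs out of ten the change stays at 0.6 kcal/mol or less; a lower member can be named at B3LYP-D3(BJ)/def2-SVP in 82 pairs: at B3LYP-D3(BJ)/def2-TZVP the same member is lower in 80, the other in none, and the call is too close in 2; the pairs counted for the class include this pair. Given a further pair from this class, the difference at B3LYP-D3(BJ)/def2-SVP is kept as the estimate at B3LYP-D3(BJ)/def2-TZVP, with 0.6 kcal/mol either way covering eight cases out of ten; in 80 of the 82 ranked pairs the lower member stays the same; for a single reaction energy the median shift is 1.3 kcal/mol: at least twice a difference's 0.2 kcal/mol; whether either level is right in itself, these counts do not say. This pair: a change of 0.4 kcal/mol in the difference, within the 0.6 kcal/mol that covers eight pairs in ten; the ranking is the same both times: the 4-(methoxycarbonyl)phenyl member lies lower at B3LYP-D3(BJ)/def2-SVP and at B3LYP-D3(BJ)/def2-TZVP.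

How often such an estimate holds was counted on some computed cases of the class; for further cases it may hold less often.

B3LYP-D3(BJ)/def2-TZVP puts the reaction energies too high: on the same geometries ωB97M-V/def2-TZVP gives -51.0 kcal/mol for the 4-(methoxycarbonyl)phenyl member and -48.9 kcal/mol for the cyanomethyl member.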